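`C#[C:3][CH2:9][OH:2].CO[C:7]#[N:4]`

Notes to self on the propargyl alcohol plus methyl cyanate step. Start with the ring: six atoms carry all the change, namely C3, C9, O2, H2, N4 and C7, and at the transition state they close up into a ring of six atoms.

The two reactants are `C#[C:3][CH2:9][OH:2]` and `CO[C:7]#[N:4]`. In the alcohol, C3 is the inner alkyne carbon, C9 is the methylene carbon next to it, O2 is the hydroxyl oxygen and H2 is its hydrogen. In the cyanate, C7 is the carbon of the cyano group, attached to the methoxy oxygen, and N4 is the nitrogen at the end. The products are `[O:2]=[CH2:9]` and `C#[C:3]/[C:7](OC)=[N:4]\[H]`.

Bookkeeping from the drawings. C3-C7 forms, which hangs the ethynyl group on the former cyano carbon. H2-N4 forms, which puts the hydroxyl hydrogen on nitrogen. C9-C3 breaks, which cuts the methylene carbon off the alkyne. O2-H2 breaks. C9-O2 rises to a double bond, which leaves formaldehyde. C7-N4 drops to a double bond in the imidate product. Two bonds form and two break.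

Questions to carry along the path. Where in the stretch of bond change does the transition state lie? How high is the barrier? Does C3 let go of C9 while it takes hold of C7, or is there an order between these two carbon-carbon bonds? Where does H2 stand between O2 and N4 at each stop?

Conventions, so I don't mix things up later: bond orders are Wiberg bond orders in the IAO basis. Also, unless something else is named, an energy here is an electronic energy at B3LYP-D3(BJ)/def2-SVP in the gas phase, and a barrier is counted from the complex of the two partners.

Stop one, on the reactant side. What to look at here is the gap between C3 and C7, and whether H2 still belongs to O2. In the calculation, at 25% of the stretch of the path in which the bonds change the electronic energy at B3LYP-D3(BJ)/def2-SVP in the gas phase is 31.2 kcal/mol above the complex of the two partners, with C3-C7 at 2.00 Å (bond order 0.27), H2-N4 at 1.59 Å (0.17), C9-C3 at 1.52 Å (0.97), O2-H2 at 0.99 Å (0.70).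

Next, the location of the top. On the computed path, the transition state comes at 51% of the stretch of the path in which the bonds change. By the same measure, judged by how far the bond changes have come, the transition state is central.

Its height comes next. The climb comes out as a barrier in electronic energy above the complex of the two partners at B3LYP-D3(BJ)/def2-SVP in the gas phase that comes to 44.3 kcal/mol. A single-point energy on the same geometry gives a barrier in electronic energy above the complex of the two partners at ωB97M-V/def2-TZVP//B3LYP-D3(BJ)/def2-SVP in the gas phase that comes to 57.1 kcal/mol.

Now the question about the two carbon-carbon bonds at C3. As for their sequence, along the path C9-C3 lags behind C3-C7. The midpoints give the positions: C3-C7 is half changed at 39% of the stretch of the path in which the bonds change, and C9-C3 is half changed at 62% of that stretch.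

For the hydrogen, the same kind of marker is available for both of its bonds. O2-H2 is half changed at 50% of that stretch, and H2-N4 is half changed at 50% of that stretch.

How many stages does all this make? Along the path the bonds change in one stage.

Last stop, at the product end. Look at the distance from C9 to C3, which tells how separate the formaldehyde unit is, and at H2 relative to N4 and O2. The optimised path shows that at 98% of the stretch of the path in which the bonds change the electronic energy at B3LYP-D3(BJ)/def2-SVP in the gas phase is 15.5 kcal/mol above the complex of the two partners, with C3-C7 at 1.47 Å (bond order 1.00), H2-N4 at 1.02 Å (0.84), C9-C3 at 2.33 Å (0.10), O2-H2 at 1.79 Å (0.06).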